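`CC(C)[C:4](C(C)C)=[CH:7][CH2:9][N:8]=[N+:3]=[N-:2]`

A: On the left, C4 carries two isopropyl groups and is doubly bonded to C7, which holds one hydrogen. C7 is joined to C9, a methylene carbon, and C9 carries the azide group through N8. Along that azide run N8, N3 and N2, with N3 formally positive and N2 formally negative.

B: Then draw the whole step.

A: It is `CC(C)[C:4](C(C)C)=[CH:7][CH2:9][N:8]=[N+:3]=[N-:2]>>CC(C)[C:4](C(C)C)([CH:7]=[CH2:9])[N:2]=[N+:3]=[N-:8]`.

B: Where do the two ends of the chain stand in the reactant?

A: N2 and C4 are unbonded there. The chain between them runs through N3, N8, C9 and C7.

B: And what has to change, going by the drawing?

A: The N2-C4 bond forms and the N8-C9 bond breaks. C9-C7 rises to a double bond and C7-C4 drops to a single bond. C4 ends with four single bonds: two to the isopropyl groups, one to C7 and one to N2. N8 ends as the terminal nitrogen, with the negative formal charge.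

A: As drawn, from left to right, this step is a [3,3]-sigmatropic shift of an allylic azide (Winstein rearrangement).

B: What stays open is the path itself. On what footing do its numbers stand?

A: On this footing: energies are given in electronic energy at B3LYP-D3(BJ)/def2-SVP in the gas phase, unless something else is named, and a barrier is counted from the minimum at the reactant end of the path. Bond orders are Wiberg bond orders in the IAO basis and charges are IAO charges.

B: Take N2-C4 and N8-C9 near the start of the stretch. Where do they stand?

A: 2% into the stretch of the path in which the bonds change, the electronic energy at B3LYP-D3(BJ)/def2-SVP in the gas phase stands at 8.4 kcal/mol above the minimum at the reactant end of the path; N2-C4 is 2.67 Å long (bond order 0.03), N8-C9 is 1.55 Å long (0.86).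

B: Where does the transition state lie?

A: The transition state comes at 49% of the stretch of the path in which the bonds change. Judged by how far the bond changes have come at the transition state, 50% on average (under 40% early, over 60% late), the transition state is central; the per cent of the stretch says where it lies on the way, which is another measure.

B: What do N2-C4 and N8-C9 look like at that point?

A: 49% into the stretch of the path in which the bonds change, the electronic energy at B3LYP-D3(BJ)/def2-SVP in the gas phase stands at 21.4 kcal/mol above the minimum at the reactant end of the path; N2-C4 is 2.20 Å long (bond order 0.30), N8-C9 is 2.19 Å long (0.31). The point at 49% of that stretch is not the path's end: its energy stands 18.0 kcal/mol above the minimum at the product end of the path. The calculation gives a reaction energy of 3.4 kcal/mol in electronic energy between the minima at the two ends of the path at B3LYP-D3(BJ)/def2-SVP in the gas phase.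

B: How high is the barrier?

A: In the calculation, the climb comes to a 21.4 kcal/mol barrier in electronic energy above the minimum at the reactant end of the path at B3LYP-D3(BJ)/def2-SVP in the gas phase. Beside it stands a 24.1 kcal/mol barrier in electronic energy above the minimum at the reactant end of the path at ωB97M-V/def2-TZVP//B3LYP-D3(BJ)/def2-SVP in the gas phase.

B: Which of N2-C4 and N8-C9 has come further at the transition state?

A: At the transition state, N8-C9 is further along than N2-C4.

B: And along the path, do the two change together or one after the other?

A: Along the path N2-C4 lags behind N8-C9. In numbers, N8-C9 is half changed at 36% of the stretch of the path in which the bonds change, and N2-C4 is half changed at 64% of that stretch.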